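Which groups sit on the reacting atoms in `[CH:2]#[N+:4][NH-:8].CCOC[C:5]#[CH:6]>>CCOC[c:5]1[nH:8][n:4][cH:2][cH:6]1`? On the left, C2 bears one hydrogen and is joined to N4, which carries the formal positive charge; N8, on the other side of N4, bears one hydrogen and the formal negative charge. On the alkyne, C6 bears one hydrogen and C5 bears the ethoxymethyl group. The bonds that form are C2-C6 and N8-C5, so a ring of five atoms closes. The step drawn here, read from left to right, is a 1,3-dipolar cycloaddition of a nitrile imine to an alkyne.

What do the structures lead one to expect? The forecaster judged the ethoxymethyl group a weak influence on the alkyne. It reasoned that the dipole was very reactive and had a small orbital gap to an alkyne. The forecaster expected the barrier to come mainly from the distortion needed to bend the dipole and the alkyne toward the ring geometry. It also expected the trade of two weak pi bonds for two sigma bonds to release energy, and the aromatic pyrazole ring should add to that gain.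

How high is the barrier? One convention comes ahead of any energy: unless the sentence names something else, read every energy as electronic energy at ωB97M-V/def2-TZVP on geometries from B3LYP-D3(BJ)/def2-SVP in the gas phase and every barrier as measured from the separated molecules. The calculation gives a 7.5 kcal/mol barrier in electronic energy above the separated molecules at ωB97M-V/def2-TZVP//B3LYP-D3(BJ)/def2-SVP in the gas phase. The blind forecast of 10.0 kcal/mol for the barrier in electronic energy above the separated molecules at ωB97M-V/def2-TZVP//B3LYP-D3(BJ)/def2-SVP in the gas phase lies 2.5 kcal/mol over the calculated value.

What happens to that barrier from one kind of energy to the next? Zero-point energy is the vibrational energy that a molecule keeps even at absolute zero. Including it, the saddle point shows an 8.6 kcal/mol barrier in electronic energy with zero-point energy above the separated molecules at ωB97M-V/def2-TZVP//B3LYP-D3(BJ)/def2-SVP in the gas phase. Enthalpy comes next, with an 8.1 kcal/mol barrier in enthalpy above the separated molecules at ωB97M-V/def2-TZVP//B3LYP-D3(BJ)/def2-SVP in the gas phase. Free energy follows, with a 19.7 kcal/mol barrier in free energy (harmonic, 1 atm) above the separated molecules at ωB97M-V/def2-TZVP//B3LYP-D3(BJ)/def2-SVP in the gas phase. With the low modes treated after Grimme, the figure is a 20.2 kcal/mol barrier in free energy (low modes after Grimme, 1 atm) above the separated molecules at ωB97M-V/def2-TZVP//B3LYP-D3(BJ)/def2-SVP in the gas phase. The standard state comes last: the harmonic treatment shows a 17.8 kcal/mol barrier in free energy (harmonic, 1 M) above the separated molecules at ωB97M-V/def2-TZVP//B3LYP-D3(BJ)/def2-SVP in the gas phase, and the treatment of low modes shows an 18.3 kcal/mol barrier in free energy (low modes after Grimme, 1 M) above the separated molecules at ωB97M-V/def2-TZVP//B3LYP-D3(BJ)/def2-SVP in the gas phase.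

What do other levels give on the same geometries? On the geometries optimised at B3LYP-D3(BJ)/def2-SVP, the saddle point's and those of the minima on both sides, the barrier in electronic energy above the separated molecules in the gas phase comes to 4.4 kcal/mol at B3LYP-D3(BJ)/def2-SVP, 3.0 kcal/mol at B3LYP-D3(BJ)/6-31G(d), 6.6 kcal/mol at B3LYP-D3(BJ)/def2-TZVP, 7.1 kcal/mol at ωB97X-D/def2-SVP and 7.5 kcal/mol at ωB97M-V/def2-TZVP. Set against the level of the geometry, in electronic energy in the gas phase, the change from B3LYP-D3(BJ)/def2-SVP to B3LYP-D3(BJ)/6-31G(d)//B3LYP-D3(BJ)/def2-SVP lowers the barrier, counted from the separated molecules, by 1.4 kcal/mol. In the same comparison, in electronic energy in the gas phase, the change from B3LYP-D3(BJ)/def2-SVP to B3LYP-D3(BJ)/def2-TZVP//B3LYP-D3(BJ)/def2-SVP raises the barrier, counted from the separated molecules, by 2.2 kcal/mol. A change of functional comes last: in electronic energy in the gas phase, the change from B3LYP-D3(BJ)/def2-SVP to ωB97X-D/def2-SVP//B3LYP-D3(BJ)/def2-SVP raises the barrier, counted from the separated molecules, by 2.7 kcal/mol.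

Where does the step lead? The step ends with a reaction energy that comes to -109.2 kcal/mol in electronic energy between the minima at the two ends of the path at ωB97M-V/def2-TZVP//B3LYP-D3(BJ)/def2-SVP in the gas phase. The calculation also holds a reaction energy that comes to -107.2 kcal/mol in electronic energy between the minima at the two ends of the path at B3LYP-D3(BJ)/def2-SVP in the gas phase. The same step carries a reaction energy that comes to -113.6 kcal/mol in electronic energy between the separate, relaxed molecules of the two sides at ωB97M-V/def2-TZVP//B3LYP-D3(BJ)/def2-SVP in the gas phase. The blind forecast of -88.0 kcal/mol for the reaction energy in electronic energy between the separate, relaxed molecules of the two sides at ωB97M-V/def2-TZVP//B3LYP-D3(BJ)/def2-SVP in the gas phase lies 25.6 kcal/mol over the calculated value.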